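I begin where the forecaster began. It could see the structures, the bonds that change, the level, the medium and the question asked. It could see no number from the calculation. So I read the drawing before anything else.

The step as drawn is `C1CO[B:6]([CH2:5][C:7](C2CC2)=[O:2])OC1>>C1CO[B:6]([O:2][C:7](C2CC2)=[CH2:5])OC1`. As drawn, from left to right, this step is a 1,3-shift of boron from carbon to oxygen in an alpha-boryl ketone.

What can I read off this? The reactant carries a six-membered ring of three carbons, two oxygens and one boron. B6 stands in that ring and holds C5 as its third substituent. C5 is a methylene carbon joined to C7. C7 carries O2 as a carbonyl oxygen, and it also carries a cyclopropyl group. So C5 and O2 are both bonded to the same carbon. B6-C5 breaks. B6-O2 forms. C5-C7 rises to a double bond. C7-O2 drops to a single bond. The product is drawn with three oxygens on boron.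

Now the forecaster's reasoning, kept brief. The forecaster pictured a cycle through B6, C5, C7 and O2. It reasoned that a lone pair on O2 would feed the empty p orbital on boron. It expected the electrons of B6-C5 to pass into the developing enolate system. The forecaster argued that the two ring oxygens would blunt the Lewis acidity of boron, and that this would raise the barrier. It reasoned that a strong boron-oxygen bond would replace a weaker boron-carbon bond, and that this would give a good driving force. The cycle should cost something at the transition state. The forecaster weighed these costs against that gain to reach its figure for the barrier. It expected B6-C5 to be substantially stretched at the transition state. B6-O2 should still be long and only partly formed. The forecaster judged both bonds to be partway through their change, and it concluded that the transition state would be central.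

Time to turn to the calculation. Unless something else is named, an energy here is an electronic energy at ωB97M-V/def2-TZVP on geometries from B3LYP-D3(BJ)/def2-SVP in the gas phase and a barrier is counted from the reactant at its lowest located minimum.

I take the height of the step next. The calculation arrives at a 27.3 kcal/mol barrier above the reactant at its lowest located minimum, in electronic energy at ωB97M-V/def2-TZVP//B3LYP-D3(BJ)/def2-SVP in the gas phase. The blind forecast of 17.0 kcal/mol for the barrier in electronic energy above the reactant at its lowest located minimum at ωB97M-V/def2-TZVP//B3LYP-D3(BJ)/def2-SVP in the gas phase turned out 10.3 kcal/mol too low.

Where does the step end? It ends at a reaction energy that comes to -7.3 kcal/mol between the reactant and the product, each at its lowest located minimum, in electronic energy at ωB97M-V/def2-TZVP//B3LYP-D3(BJ)/def2-SVP in the gas phase.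

Back to the saddle point itself. It carries a single imaginary frequency of 492i cm-1. Of the stretching of the two forming and breaking bonds in the imaginary mode, B6-C5 makes up 79%.

I settle the boron-carbon bond now. The path begins with B6-C5 at 1.58 Å at the reactant end of the path and reaches B6-C5 at 1.90 Å at the transition state. The forecast of 2.05 Å for B6-C5 turned out 0.15 Å too long, which counts as a hit.

The boron-oxygen bond is next. The optimised saddle point has B6-O2 at 1.56 Å. The forecast of 1.80 Å for B6-O2 turned out 0.24 Å too long. The product closes this bond with B6-O2 at 1.37 Å at the product end of the path.

Lengths are done, so I move to the electrons. Here charges are IAO charges and bond orders are Wiberg bond orders in the IAO basis, at B3LYP-D3(BJ)/def2-SVP. I commit to the charges atom by atom. Boron goes from B6 with a charge of 0.50 e at the reactant end of the path to B6 with a charge of 0.55 e at the transition state. The oxygen goes from O2 with a charge of -0.42 e at the reactant end of the path to O2 with a charge of -0.38 e at the transition state. The methylene carbon goes from C5 with a charge of -0.45 e at the reactant end of the path to C5 with a charge of -0.49 e at the transition state.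

Now the bond orders. The saddle point shows a B6-O2 bond order of 0.67 and a B6-C5 bond order of 0.50. The carbon skeleton shows a C5-C7 bond order of 1.29 and a C7-O2 bond order of 1.32.

How far has each bond come? B6-O2 stands at 62% of its change in bond order. B6-C5 stands at 46% of its change in bond order. At the transition state, B6-O2 is further along than B6-C5. The two forming and breaking bonds have made 54% of their change in bond order on average at the transition state. The calculation assigns a synchronicity of 0.86 at the transition state. The blind forecast that the transition state would be central holds: this is a central transition state.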